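One group changes between these two reactions, and I start there: a cyclopropyl group in one member, a hydroxymethyl group in the other. Everything else stays identical. The cyclopropyl member is drawn as `CC[C:3]#[N+:1][N-:4]C.C1CC1[C:6]#[CH:2]>>CC[c:3]1[n:1][n:4](C)[c:6](C2CC2)[cH:2]1`. The hydroxymethyl member is drawn as `CC[C:3]#[N+:1][N-:4]C.OC[C:6]#[CH:2]>>CC[c:3]1[n:1][n:4](C)[c:6](CO)[cH:2]1`. Both share the partner `CC[C:3]#[N+:1][N-:4]C`, with an ethyl group on C3 and a methyl group on N4.

Now I place the group. It sits on C6, one end of the carbon triple bond, and C2 is the terminal carbon at the other end. C6 gains a bond to N4, and C2 gains a bond to C3. So a ring of five atoms closes, and N4-C6 and C3-C2 form in the same step. The change therefore sits directly on an atom that gains a bond. That settles the location.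

What does this swap do to the barrier? How far has each new bond come at the transition state? How evenly do the bonds change? Where does each reaction end?

I need energies now. Energies are given in electronic energy at ωB97M-V/def2-TZVP//B3LYP-D3(BJ)/def2-SVP in the gas phase and a barrier is counted from the separated molecules, unless something else is named. For the swap itself, going from the hydroxymethyl member to the cyclopropyl member raises the barrier in electronic energy above the separated molecules at ωB97M-V/def2-TZVP//B3LYP-D3(BJ)/def2-SVP in the gas phase by 5.1 kcal/mol, from 2.5 kcal/mol to 7.6 kcal/mol.

Next I look at the two transition states. By bond order is meant the Wiberg bond order in the IAO basis, by charge the IAO charge, at B3LYP-D3(BJ)/def2-SVP. On their position along the path, the transition state is early in both members.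

The changed group stands on C6. The bond to ask about now is N4-C6, and I set C3-C2 beside it. How do these two compare in the cyclopropyl member? C3-C2 and N4-C6 are about equally far along at the transition state of the cyclopropyl member.

How evenly do the bonds change across the pair? Here the synchronicity at the transition state of the cyclopropyl member, 0.90, is larger than that at the transition state of the hydroxymethyl member, 0.79.

I turn to the two forming bonds and the charges on the reacting atoms. The two members are about the same in the mean share of their change in bond order that the two forming bonds have made, the charge on N4, the charge on C2 and the charge on C6, all at the transition state.

That leaves C3, at the other end of the new bond to C2. What charge does it carry? The charge on C3 at the transition state of the cyclopropyl member, 0.03 e, is more negative than that at the transition state of the hydroxymethyl member, 0.06 e.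

I follow both paths down to the products. The reaction energy in electronic energy between the separate, relaxed molecules of the two sides at ωB97M-V/def2-TZVP//B3LYP-D3(BJ)/def2-SVP in the gas phase for the cyclopropyl member, -113.2 kcal/mol, is higher than that for the hydroxymethyl member, -115.4 kcal/mol.

One check on the barriers remains. The barrier in electronic energy above the separated molecules at B3LYP-D3(BJ)/def2-SVP in the gas phase for the hydroxymethyl member, -3.3 kcal/mol, is lower than that for the cyclopropyl member, 4.3 kcal/mol.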